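How high is the barrier of this step, and which of its several numbers should I quote?

Good question. Let us begin with the drawing: `C[N-:3][N+:9]#[C:1]c1ccccc1.c1csc([C:4]#[CH:6])c1>>C[n:3]1[n:9][c:1](-c2ccccc2)[c:4](-c2cccs2)[cH:6]1`. On the left, C1 carries the phenyl ring and is bonded to N9, which bears a formal positive charge. N9 is also bonded to N3, which carries the methyl group and a formal negative charge. In the alkyne, C4 carries the thiophene ring, and C6 carries only hydrogen. The new bonds are C1-C4 and N3-C6. In the product a five-membered ring holds the two nitrogens side by side. The step drawn here, read from left to right, is a 1,3-dipolar cycloaddition of a nitrile imine to an alkyne.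

The forecaster judged the alkyne unactivated. The forecaster reasoned that the dipole was strongly nucleophilic at carbon. It expected an early transition state and on those grounds a barrier of limited height above the complex. For the whole step the forecaster expected strong exothermicity because two pi bonds would become two sigma bonds and the stabilisation of the new ring would be gained outright.

Before any figure, you need the convention: what follows is electronic energy at ωB97M-V/def2-TZVP on geometries from B3LYP-D3(BJ)/def2-SVP in the gas phase wherever nothing else is named, with each barrier counted from the complex of the two partners. Start with the bare electronic energy, where the calculation finds a 12.3 kcal/mol barrier in electronic energy above the complex of the two partners at ωB97M-V/def2-TZVP//B3LYP-D3(BJ)/def2-SVP in the gas phase. The blind forecast of 11.0 kcal/mol for the barrier in electronic energy above the complex of the two partners at ωB97M-V/def2-TZVP//B3LYP-D3(BJ)/def2-SVP in the gas phase came out 1.3 kcal/mol too low, which counts as a hit.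

Zero-point energy is the next term, and with it the saddle point has a 12.4 kcal/mol barrier in electronic energy with zero-point energy above the complex of the two partners at ωB97M-V/def2-TZVP//B3LYP-D3(BJ)/def2-SVP in the gas phase. Enthalpy comes after that, with an 11.5 kcal/mol barrier in enthalpy above the complex of the two partners at ωB97M-V/def2-TZVP//B3LYP-D3(BJ)/def2-SVP in the gas phase. The harmonic free energy brings a 14.8 kcal/mol barrier in free energy (harmonic, 1 atm) above the complex of the two partners at ωB97M-V/def2-TZVP//B3LYP-D3(BJ)/def2-SVP in the gas phase.

The treatment of low modes after Grimme gives each vibration an entropy between that of a harmonic oscillator and that of a free rotor, closer to the rotor the softer the vibration, while zero-point energy and enthalpy stay harmonic. With that treatment the saddle point has a 13.7 kcal/mol barrier in free energy (low modes after Grimme, 1 atm) above the complex of the two partners at ωB97M-V/def2-TZVP//B3LYP-D3(BJ)/def2-SVP in the gas phase.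

The standard state is the last thing to change. On the molar scale, the harmonic free energy comes to a 14.8 kcal/mol barrier in free energy (harmonic, 1 M) above the complex of the two partners at ωB97M-V/def2-TZVP//B3LYP-D3(BJ)/def2-SVP in the gas phase. The molar free energy with low modes after Grimme comes to a 13.7 kcal/mol barrier in free energy (low modes after Grimme, 1 M) above the complex of the two partners at ωB97M-V/def2-TZVP//B3LYP-D3(BJ)/def2-SVP in the gas phase.

Now for where the step leads. The step has a reaction energy in electronic energy between the minima at the two ends of the path at ωB97M-V/def2-TZVP//B3LYP-D3(BJ)/def2-SVP in the gas phase that comes to -106.8 kcal/mol. The path also carries a reaction energy in electronic energy between the minima at the two ends of the path at B3LYP-D3(BJ)/def2-SVP in the gas phase that comes to -101.4 kcal/mol. The blind forecast of -78.0 kcal/mol for the reaction energy in electronic energy between the minima at the two ends of the path at ωB97M-V/def2-TZVP//B3LYP-D3(BJ)/def2-SVP in the gas phase came out 28.8 kcal/mol too high.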